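`CC(C)/[CH:1]=[S+:5]/[O-:2].FC(F)(F)[C:6]#[CH:3]>>CC(C)[C@H:1]1[S:5][O:2][CH:3]=[C:6]1C(F)(F)F`

`O=[N+]([O-])c1cccc(/[CH:1]=[S+:5]/[O-:2])c1.FC(F)(F)[C:6]#[CH:3]>>O=[N+]([O-])c1cccc([C@@H:1]2[S:5][O:2][CH:3]=[C:6]2C(F)(F)F)c1`

Each of the two reactions drawn here, read from left to right, is a 1,3-dipolar cycloaddition of a sulfine (a thiocarbonyl oxide) to an alkyne.

The single change between the two structures is the group on C1: an isopropyl group in the isopropyl member, a 3-nitrophenyl group in the 3-nitrophenyl member. In each, that group is attached straight to C1, an atom that gains a bond in the reaction. In the isopropyl member, the attachment point is the central carbon of the isopropyl group. In the 3-nitrophenyl member, it is a ring carbon, and the nitro group stands further off on that benzene ring, with one ring carbon between the attachment carbon and the carbon bearing the nitro group.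

Everything else is shared. The sulfine has a carbon-sulfur double bond, C1-S5, with one hydrogen on C1; S5 bears a formal positive charge and carries O2, which bears a formal negative charge. The alkyne has the triple bond C6-C3, with the trifluoromethyl group on C6 and a hydrogen on C3. Two bonds form: C1-C6 and O2-C3. C1-S5 drops to a single bond, and C6-C3 is left as a double bond. No pair of bonded atoms comes apart, and the formal charges on S5 and O2 are gone. The products are neutral rings of five atoms, running C1, S5, O2, C3, C6 and back to C1, with the double bond between C3 and C6. Each product keeps the trifluoromethyl group on C6, and C1 keeps its hydrogen and the group that differs.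

The kind of energy and the medium stay the same throughout: electronic energy, in the gas phase; both levels are asked on one set of geometries, optimised at B3LYP-D3(BJ)/def2-SVP; for either member a barrier is the height above the separated molecules; two barriers that lie 1.0 kcal/mol or less apart count as too close to call.

The barriers at B3LYP-D3(BJ)/def2-SVP are 5.0 kcal/mol for the isopropyl member and 4.5 kcal/mol for the 3-nitrophenyl member: the two lie 0.5 kcal/mol apart, too close to call.

For the isopropyl member the barrier at B3LYP-D3(BJ)/def2-TZVP is 14.6 kcal/mol, for the 3-nitrophenyl member it is 13.3 kcal/mol; the gap is 1.3 kcal/mol, and the lower barrier is the 3-nitrophenyl member's.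

The isopropyl member's barrier moves by +9.6 kcal/mol from B3LYP-D3(BJ)/def2-SVP to B3LYP-D3(BJ)/def2-TZVP, the 3-nitrophenyl member's by +8.8 kcal/mol; with its sign, as the 3-nitrophenyl member's barrier less the isopropyl member's, the gap reads -0.5 kcal/mol and then -1.3 kcal/mol: a move of 0.8 kcal/mol.

Across 562 counted pairs of 457 reactions in this class, barriers move by 8.1 kcal/mol in the median, gaps by 0.6 kcal/mol, each taken without its sign; in eight of ten pairs the gap moves by 1.0 kcal/mol at most; among the 276 pairs with a called gap at B3LYP-D3(BJ)/def2-SVP the order is the same at B3LYP-D3(BJ)/def2-TZVP for 217, the other way round for none and too close to call for 59; the count holds this pair too.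

With a further pair of the class in view, the gap at B3LYP-D3(BJ)/def2-TZVP is estimated as the gap at B3LYP-D3(BJ)/def2-SVP, plus or minus 1.0 kcal/mol in eight cases of ten; a barrier by itself moves by 8.1 kcal/mol in the median, at least twice as far as a gap (0.6 kcal/mol); what is counted is how the change of level carries through a pair, not the error of either level.

This pair's own move of the gap, 0.8 kcal/mol, lies within the 1.0 kcal/mol of eight in ten; the order of the two is too close to call at B3LYP-D3(BJ)/def2-SVP and called at B3LYP-D3(BJ)/def2-TZVP, with the 3-nitrophenyl member the lower.

How often such an estimate holds was counted on some computed cases of the class; for further cases it may hold less often.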